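Read the drawing first: `CCC/[C:6](C)=[S+:4]/[O-:7].C[C:5]#[C:1]C(F)(F)F>>CCC[C@:6]1(C)[S:4][O:7][C:5](C)=[C:1]1C(F)(F)F`. C6 carries a methyl and a propyl group and is double-bonded to S4, which bears O7. S4 has a formal plus charge and O7 a formal minus charge. On the alkyne, C5 carries a methyl group and C1 a trifluoromethyl group. C6-C1 and O7-C5 form, C6-S4 drops to a single bond, and C1-C5 drops to a double bond. The drawn product is a ring of five atoms: C6, S4, O7, C5 and C1.

The step drawn here, read from left to right, is a 1,3-dipolar cycloaddition of a sulfine (a thiocarbonyl oxide) to an alkyne.

The forecaster reasoned that bending the two alkyne carbons while two new bonds form would cost energy. It reasoned that the groups on C6 and the trifluoromethyl group on C1 would raise the transition state somewhat. The forecaster thought that the trifluoromethyl group should lower the acceptor orbital of the alkyne and partly compensate. The forecaster reasoned that trading an alkyne pi bond and the carbon-sulfur pi bond for two new ring bonds, and neutralising the sulfine, should make the step strongly exothermic. It thought that the weak sulfur-oxygen bond of the ring would temper this.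

Now the climb itself. The level is ωB97M-V/def2-TZVP//B3LYP-D3(BJ)/def2-SVP in the gas phase and the energies are given in electronic energy, unless something else is named; a barrier is counted from the separated molecules. For this saddle point the calculation gives a 19.7 kcal/mol barrier in electronic energy above the separated molecules at ωB97M-V/def2-TZVP//B3LYP-D3(BJ)/def2-SVP in the gas phase. The blind forecast of 19.0 kcal/mol for the barrier in electronic energy above the separated molecules at ωB97M-V/def2-TZVP//B3LYP-D3(BJ)/def2-SVP in the gas phase was 0.7 kcal/mol too low, which counts as a hit.

Zero-point energy comes next, with a 20.8 kcal/mol barrier in electronic energy with zero-point energy above the separated molecules at ωB97M-V/def2-TZVP//B3LYP-D3(BJ)/def2-SVP in the gas phase. The enthalpy of activation is the heat content of the saddle point minus that of the separated molecules, with vibrational and thermal terms included. The step has a 20.3 kcal/mol barrier in enthalpy above the separated molecules at ωB97M-V/def2-TZVP//B3LYP-D3(BJ)/def2-SVP in the gas phase. On the geometry's side, going from electronic energy to enthalpy at B3LYP-D3(BJ)/def2-SVP in the gas phase moves the barrier, counted from the separated molecules, by 0.5 kcal/mol, which counts as about the same.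

Free energy is the next entry, and there the step has a 34.0 kcal/mol barrier in free energy (harmonic, 1 atm) above the separated molecules at ωB97M-V/def2-TZVP//B3LYP-D3(BJ)/def2-SVP in the gas phase. Treating the low modes separately brings a 34.7 kcal/mol barrier in free energy (low modes after Grimme, 1 atm) above the separated molecules at ωB97M-V/def2-TZVP//B3LYP-D3(BJ)/def2-SVP in the gas phase. A change of standard state brings a 32.2 kcal/mol barrier in free energy (harmonic, 1 M) above the separated molecules at ωB97M-V/def2-TZVP//B3LYP-D3(BJ)/def2-SVP in the gas phase. With both changes the step has a 32.8 kcal/mol barrier in free energy (low modes after Grimme, 1 M) above the separated molecules at ωB97M-V/def2-TZVP//B3LYP-D3(BJ)/def2-SVP in the gas phase.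

Next, the same structures under other methods: keeping the structures of the saddle point and of the minima on both sides as B3LYP-D3(BJ)/def2-SVP gave them, the barrier in electronic energy above the separated molecules in the gas phase is 9.6 kcal/mol at B3LYP-D3(BJ)/def2-SVP, 12.2 kcal/mol at M06-2X/6-31G(d), 21.1 kcal/mol at M06-2X/def2-TZVP, 9.7 kcal/mol at PBE0-D3(BJ)/def2-SVP and 19.7 kcal/mol at ωB97M-V/def2-TZVP. Taking the methods one at a time, set against B3LYP-D3(BJ)/def2-SVP, M06-2X/6-31G(d)//B3LYP-D3(BJ)/def2-SVP raises the barrier, counted from the separated molecules, by 2.6 kcal/mol, both in electronic energy in the gas phase. Next, set against B3LYP-D3(BJ)/def2-SVP, M06-2X/def2-TZVP//B3LYP-D3(BJ)/def2-SVP raises the barrier, counted from the separated molecules, by 11.5 kcal/mol, both in electronic energy in the gas phase. Finally, set against B3LYP-D3(BJ)/def2-SVP, PBE0-D3(BJ)/def2-SVP//B3LYP-D3(BJ)/def2-SVP moves the barrier, counted from the separated molecules, by 0.1 kcal/mol, which counts as about the same, both in electronic energy in the gas phase.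

Continuum media close the list. Going from the gas phase to a conductor-like polarizable continuum model of toluene at B3LYP-D3(BJ)/def2-SVP, in electronic energy, raises the barrier, counted from the separated molecules, by 2.3 kcal/mol. Then going from the gas phase to the SMD (solvation model based on density) continuum model of toluene at B3LYP-D3(BJ)/def2-SVP, in electronic energy, raises the barrier, counted from the separated molecules, by 2.7 kcal/mol. Switching medium, going from the gas phase to a conductor-like polarizable continuum model of acetonitrile at B3LYP-D3(BJ)/def2-SVP, in electronic energy, raises the barrier, counted from the separated molecules, by 4.3 kcal/mol. And going from the gas phase to the SMD (solvation model based on density) continuum model of acetonitrile at B3LYP-D3(BJ)/def2-SVP, in electronic energy, raises the barrier, counted from the separated molecules, by 4.2 kcal/mol.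

Now where the step leads. The path has a reaction energy of -44.9 kcal/mol in electronic energy between the minima at the two ends of the path at ωB97M-V/def2-TZVP//B3LYP-D3(BJ)/def2-SVP in the gas phase. The same minima also carry a reaction energy of -52.3 kcal/mol in electronic energy between the minima at the two ends of the path at B3LYP-D3(BJ)/def2-SVP in the gas phase. The separated molecules have a reaction energy of -53.3 kcal/mol in electronic energy between the separate, relaxed molecules of the two sides at ωB97M-V/def2-TZVP//B3LYP-D3(BJ)/def2-SVP in the gas phase. The blind forecast of -41.0 kcal/mol for the reaction energy in electronic energy between the separate, relaxed molecules of the two sides at ωB97M-V/def2-TZVP//B3LYP-D3(BJ)/def2-SVP in the gas phase was 12.3 kcal/mol too high.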